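`C[CH:8]=[C:1]=O.Clc1ccccc1[CH:2]=[O:4]>>C[C@@H:8]1[C:1](=O)[O:4][C@H:2]1c1ccccc1Cl`

`O=[C:1]=[CH:8]F.Clc1ccccc1[CH:2]=[O:4]>>O=[C:1]1[C@@H:8](F)[C@H:2](c2ccccc2Cl)[O:4]1`

Each of the two reactions drawn here, read from left to right, is a [2+2] cycloaddition of a ketene with a carbonyl compound to a beta-lactone.

The single change between the two structures is one group: a methyl group in the methyl member, a fluorine atom in the fluoro member. In each ketene, C8 is double-bonded to C1, C1 is double-bonded to a terminal oxygen atom, and C8 also bears one hydrogen atom. The partner is the same aldehyde in both members, ortho-chlorobenzaldehyde: C2 bears one hydrogen atom, is double-bonded to O4 and is joined to a benzene ring, with chlorine on the ring carbon next to that attachment. Two bonds form in each reaction: C8-C2 joins the substituted ketene carbon to the aldehyde carbon, and C1-O4 joins the central ketene carbon to the aldehyde oxygen. As drawn, no connection between atoms is severed: C8-C1 drops to a single bond and C2-O4 drops to a single bond. The varied group sits directly on C8, an atom that gains a bond. Each product is a four-membered ring of C1, C8, C2 and O4: C1 retains its exocyclic carbonyl oxygen, C8 holds the varied group and a hydrogen atom, and C2 holds the chlorophenyl ring and a hydrogen atom.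

A gap is called only where it is larger than 1.0 kcal/mol; the geometries come from B3LYP-D3(BJ)/def2-SVP for both kinds of energy, the harmonic frequencies from the same level; every barrier below is computed at B3LYP-D3(BJ)/def2-SVP in the gas phase; for either member a barrier is the height above the separated molecules; the free energies are for 298.15 K, each molecule taken as an ideal gas at 1 atm; two freely moving molecules have become one body at the saddle point, which trades translation and rotation for vibration, and the free energy counts this trade where the electronic energy does not. In electronic energy, the methyl member has a barrier of 14.8 kcal/mol and the fluoro member one of 4.6 kcal/mol: the two lie 10.2 kcal/mol apart, and the fluoro member has the lower barrier. In free energy the calculation gives 28.2 kcal/mol for the methyl member and 18.0 kcal/mol for the fluoro member: the fluoro member has the lower barrier, by 10.2 kcal/mol. The methyl member's barrier moves by +13.4 kcal/mol from electronic energy to free energy, the fluoro member's by +13.4 kcal/mol: taken as the fluoro member's barrier less the methyl member's, the gap is -10.2 kcal/mol before the change and after, the same to the tenth. For the 461 pairs counted in this class, which 357 reactions make up, by size, the median move is 14.1 kcal/mol for a barrier and 0.3 kcal/mol for a gap, and eight gaps of ten move by 0.8 kcal/mol or less; counted over the 338 pairs whose gap is called in electronic energy: the same order in free energy in 325, the other order in none, too close to call in 13; this pair is one of those counted. If a further pair of this class is in question, the gap in electronic energy stands for the gap in free energy, give or take 0.8 kcal/mol in eight cases of ten; the barriers themselves move at least twice as far: 14.1 kcal/mol in the median against 0.3 kcal/mol; these numbers are on the change of the kind of energy alone, not on how true the harmonic treatment is. Here the gap moves by 0.0 kcal/mol, which is within the allowance of 0.8 kcal/mol; the pair's order holds: the fluoro member has the lower barrier in electronic energy and in free energy.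

How often such an estimate holds was counted on some computed cases of the class; for further cases it may hold less often.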